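If one saddle point can be quoted with several numbers, which of them is "the barrier"?

Let us begin with the bonds in `Fc1ccccc1[C:1]#[N+:8][S-:9].C[C:5]#[C:2]C(F)(F)F>>C[c:5]1[c:1](-c2ccccc2F)[n:8][s:9][c:2]1C(F)(F)F`: C1-C5 and S9-C2 are the two new bonds. C1-N8 and C5-C2, each drawn as a triple bond, remain in the same step as bonds of the new ring. Now read the partners. In `Fc1ccccc1[C:1]#[N+:8][S-:9]` the chain runs from C1, which carries the fluorophenyl group, through N8 to S9, with a formal positive charge on N8 and a formal negative charge on S9. In `C[C:5]#[C:2]C(F)(F)F` C5 carries the methyl group and C2 the trifluoromethyl group. So C1 joins the methyl-bearing carbon, and S9 joins the carbon with the trifluoromethyl group. The product `Cc1c(-c2ccccc2F)nsc1C(F)(F)F` holds a five-membered ring.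

As drawn, from left to right, this step is a 1,3-dipolar cycloaddition of a nitrile sulfide to an alkyne.

How high is the climb to the saddle point? How far does that height move when the same structures are handed to other levels of theory? And where does the step end up?

Before any energy, we need a convention. The level is ωB97M-V/def2-TZVP//B3LYP-D3(BJ)/def2-SVP in the gas phase and the energies are given in electronic energy, unless something else is named; a barrier is counted from the separated molecules.

On that footing, the saddle point stands at a 10.7 kcal/mol barrier in electronic energy above the separated molecules at ωB97M-V/def2-TZVP//B3LYP-D3(BJ)/def2-SVP in the gas phase. When I say the barrier of this step, that is the number I mean.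

Now line up the levels side by side. With the saddle point and the minima on both sides kept as optimised at B3LYP-D3(BJ)/def2-SVP, the barrier in electronic energy above the separated molecules in the gas phase comes to 7.2 kcal/mol at B3LYP-D3(BJ)/def2-SVP, 6.9 kcal/mol at PBE0-D3(BJ)/def2-SVP, 14.0 kcal/mol at ωB97X-D/def2-TZVP and 10.7 kcal/mol at ωB97M-V/def2-TZVP.

All four numbers belong to one saddle point, and each one is quoted with its level named. Next, take the level of the geometries as the reference and compare each of two others with it. Set against B3LYP-D3(BJ)/def2-SVP, PBE0-D3(BJ)/def2-SVP//B3LYP-D3(BJ)/def2-SVP moves the barrier, counted from the separated molecules, by 0.3 kcal/mol, which counts as about the same, both in electronic energy in the gas phase. Set against B3LYP-D3(BJ)/def2-SVP, ωB97X-D/def2-TZVP//B3LYP-D3(BJ)/def2-SVP raises the barrier, counted from the separated molecules, by 6.8 kcal/mol, both in electronic energy in the gas phase.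

That leaves the far end of the path, at the product.

The path has a -68.4 kcal/mol reaction energy in electronic energy between the minima at the two ends of the path at B3LYP-D3(BJ)/def2-SVP in the gas phase.

The step shows a -78.8 kcal/mol reaction energy in electronic energy between the minima at the two ends of the path at ωB97M-V/def2-TZVP//B3LYP-D3(BJ)/def2-SVP in the gas phase.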